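`N#CC[N:5]=[N+:1]=[N-:8].C[C:4]#[C:2]CO>>C[c:4]1[n:5](CC#N)[n:1][n:8][c:2]1CO`

`N#CC[N:5]=[N+:1]=[N-:8].CC[C:2]#[C:4]C>>CC[c:2]1[n:8][n:1][n:5](CC#N)[c:4]1C`

Read from left to right, both reactions drawn here are of one class: each is a 1,3-dipolar cycloaddition of an azide to an alkyne.

The azide is the same in both the hydroxymethyl member and the ethyl member: a chain of three nitrogens, N5, N1 and N8, with a cyanomethyl group on N5 and no substituent on N8. The partner in each is an alkyne, and a methyl group sits on C4 in both. Two bonds form in each reaction: N5-C4 and N8-C2. The azide thereby closes across the two alkyne carbons. No bond breaks as drawn: N1-N8 stays on as a ring bond, and C4-C2, the triple bond of the alkyne, stays on as a ring bond too.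

The one change is on C2. The hydroxymethyl member has a hydroxymethyl group there, a methylene carrying a hydroxyl; the ethyl member has an ethyl group in that place. The changed group therefore sits directly on an atom that gains a bond. Each product is a triazole, a five-membered ring of three nitrogens and two carbons, running N5, N1, N8, C2, C4 and back to N5, and every group stays on the atom that carried it.

Two barriers that lie 1.0 kcal/mol or less apart count as too close to call; each structure is the one optimised at B3LYP-D3(BJ)/def2-SVP, whatever the level of its energy; all barriers here are electronic energies in the gas phase; either member's barrier starts from the separated molecules.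

The barriers at M06-2X/def2-TZVP are 21.6 kcal/mol for the hydroxymethyl member and 22.7 kcal/mol for the ethyl member; the gap is 1.1 kcal/mol, and the lower barrier is the hydroxymethyl member's.

At ωB97M-V/def2-TZVP the barrier is 18.7 kcal/mol for the hydroxymethyl member and 19.6 kcal/mol for the ethyl member; the gap, 0.9 kcal/mol, is too close to call.

With the change of level the hydroxymethyl member's barrier moves by -2.9 kcal/mol and the ethyl member's by -3.1 kcal/mol; the gap between the two, counted as the ethyl member's barrier less the hydroxymethyl member's, changes from +1.1 kcal/mol to +0.9 kcal/mol, by 0.2 kcal/mol.

Among 420 counted pairs that 327 reactions of the class form, by size, the median move is 2.6 kcal/mol for a barrier and 0.1 kcal/mol for a gap, and eight gaps of ten move by 0.3 kcal/mol or less; where the gap is called at M06-2X/def2-TZVP, in 229 pairs, the order holds at ωB97M-V/def2-TZVP in 217, turns in none and is too close to call in 12; the count holds this pair too.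

For a further pair of this class, the gap at ωB97M-V/def2-TZVP is estimated as the gap at M06-2X/def2-TZVP, plus or minus 0.3 kcal/mol in eight cases of ten; against a gap's 0.1 kcal/mol, a barrier's own median move is 2.6 kcal/mol: twice as much or more; these numbers are on the change of level alone, not on how true either level is.

This pair's own move of the gap, 0.2 kcal/mol, lies within the 0.3 kcal/mol of eight in ten; the pair's order, called at M06-2X/def2-TZVP, comes too close to call at ωB97M-V/def2-TZVP.

How often such an estimate holds was counted on some computed cases of the class; for further cases it may hold less often.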